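On seeing the structures, the forecaster thought of a double hydrogen transfer folded into one molecule. The reactant `[H]/[N:8]=[CH:6]/C(N)[CH:7](C)[NH2:2]` carries an imine at C6 and N8 and, further down the chain, a saturated carbon C7 that bears H7, a methyl group and the amino nitrogen N2 with H2. In the product `[H]/[N:2]=[C:7](\C)C(N)[CH2:6][NH2:8]` the imine stands at C7 and N2, while C6 is a saturated carbon and N8 an amine nitrogen. As drawn, C7-H7 breaks and C6-H7 forms; N2-H2 breaks and N8-H2 forms. The reacting atoms C6, H7, C7, N2, H2 and N8 make up a ring of six atoms at the transition state.

The forecaster reasoned that the bookkeeping was close to symmetric, with an imine traded for an imine, an amine for an amine and one carbon-hydrogen bond for another. It reasoned that the only asymmetry was the methyl group on the new imine carbon. From that balance the forecaster inferred a central transition state, and it expected both travelling hydrogens to sit roughly midway between their old and new partners. The lengths guessed for C7-H7 and N8-H2 at the transition state were expected to go with such a midway picture. As to the barrier, the forecaster argued that passing H7 between two carbons separated by a single carbon would demand an awkward bridging geometry with acute angles. It thought that the chain would also have to curl up to bring N2, H2 and N8 into line. The forecaster judged that the accompanying shift of H2 between the nitrogens would help to keep the system electronically balanced, yet it expected the cost of the step to remain high.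

The calculation can now be taken one item at a time, beginning with the geometry of the saddle point. It is characterised by a single imaginary frequency of 1155i cm-1. The carbon-bound hydrogen is the natural starting point. The optimised reactant has a C7-H7 distance of 1.11 Å at the reactant end of the path, and the saddle point has a C7-H7 distance of 1.66 Å at the transition state. The forecast of 1.35 Å for C7-H7 is 0.31 Å shorter than the calculated value. On the receiving side of the same hydrogen the structure shows a C6-H7 distance of 1.35 Å, to be set against a C6-H7 distance of 1.11 Å at the product end of the path.

The nitrogen-bound hydrogen is the other traveller. Its old bond starts from an N2-H2 distance of 1.02 Å at the reactant end of the path and stands at an N2-H2 distance of 1.09 Å at the transition state. Toward its new partner the computed geometry gives an N8-H2 distance of 1.69 Å. For this distance, the forecast of 1.25 Å for N8-H2 is 0.44 Å shorter than the calculated value.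

How far each bond has come is a matter of bond orders as well as of lengths; here the charges are IAO charges and the bond orders are of Wiberg's kind, in the IAO basis. For the hydrogen on carbon, C7-H7 has made 68% of its change in bond order at the transition state, and C6-H7 has made 59% of its change in bond order. For the hydrogen on nitrogen, N2-H2 has made 21% of its change in bond order, and N8-H2 has made 19% of its change in bond order. The sequence along the path is stated in the same terms: along the path C7-H7 and C6-H7 change together, and along the path C7-H7 changes before N2-H2. Along the path the bonds change in one stage. The imaginary mode gives a further view of the motion at the saddle point: of the stretching of the four forming and breaking bonds in the imaginary mode, C7-H7 makes up 48%, and of the stretching of the four forming and breaking bonds in the imaginary mode, N2-H2 makes up 2%. The two carbon-nitrogen bonds of the ring are described by a bond order of 1.37 for C7-N2 at the transition state and a bond order of 1.42 for C6-N8. Over the whole set, the four forming and breaking bonds have made 42% of their change in bond order on average. On the position of the saddle point along the path, the blind forecast that the transition state would be central holds: the saddle point is central.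

The energies remain. By way of convention, energies are given in electronic energy at B3LYP-D3(BJ)/def2-SVP in the gas phase, unless something else is named, and a barrier is counted from the minimum at the reactant end of the path. Between reactant and product the calculation finds a -3.0 kcal/mol reaction energy in electronic energy between the minima at the two ends of the path at B3LYP-D3(BJ)/def2-SVP in the gas phase. The climb to the saddle point comes out as a 52.5 kcal/mol barrier in electronic energy above the minimum at the reactant end of the path at B3LYP-D3(BJ)/def2-SVP in the gas phase. Against that figure, the blind forecast of 45.0 kcal/mol for the barrier in electronic energy above the minimum at the reactant end of the path at B3LYP-D3(BJ)/def2-SVP in the gas phase lies 7.5 kcal/mol under the calculated value.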